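The groups on the reacting atoms can be read straight off the two molecules as drawn: `COC(=O)[C:5](Cl)=[CH2:1].FC(F)(F)[C:3](=[O:10])[O:7][OH:4]>>COC(=O)[C@@:5]1(Cl)[CH2:1][O:4]1.FC(F)(F)[C:3]([OH:10])=[O:7]`.

The step drawn here, read from left to right, is an epoxidation of an alkene by a peracid (the Prilezhaev reaction).

What sits at the double bond? In the alkene the double bond joins C1 and C5. C1 is a methylene end, with two hydrogens and no other group. C5 bears a chlorine atom and the carbonyl carbon of the methyl ester group, so both substituents of the alkene stand on the same carbon.

What sits at the peroxy end of the other molecule? Trifluoroperacetic acid is built as a chain. C3 bears the trifluoromethyl group, is doubly bonded to O10 and singly bonded to O7. O7 is bonded to O4, and O4 bears H4. O4 is thus the terminal oxygen of the chain, and O4-O7 is the one oxygen-oxygen bond in the drawn structures.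

Which atom passes to the alkene? The labels on the product side name O4. C1-O4 and C5-O4 form, O4-O7 breaks, and C1-C5 drops to a single bond. What is new in this product is a three-membered ring of C1, C5 and O4. C5 is now a stereocentre, drawn as one configuration, and bears the ring oxygen, the chlorine atom and the ester group.

Where does H4 go? O4-H4 breaks and H4-O10 forms, so the hydrogen passes from the terminal oxygen to the oxygen that was the carbonyl oxygen of the peracid.

What becomes of the group around C3? C3-O10 drops to a single bond and O7-C3 rises to a double bond. The second product is trifluoroacetic acid, with O10 as its hydroxyl oxygen and O7 as its carbonyl oxygen.

Counted from the separated molecules; in this class two molecules meet at the saddle point; all at B3LYP-D3(BJ)/def2-SVP, geometries and harmonic frequencies too, as ideal gases at 298.15 K and 1 atm each.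

Added here are the changes in zero-point energy and thermal enthalpy and the entropy term, which is minus the temperature times the change in entropy.

11.0 kcal/mol in electronic energy, 21.8 kcal/mol in free energy: a correction of +10.8 kcal/mol.

By itself the entropy term is +10.9 kcal/mol: two molecules that moved freely are one unit at the saddle point, and that motion is now vibration.

In the 177 reactions counted for this class the median correction is +10.8 kcal/mol, four in five from +10.2 kcal/mol to +11.8 kcal/mol; here it lies inside that range.

Among these reactions a correction of +10.8 kcal/mol brought the electronic barrier to the one in free energy, within a margin of 1.0 kcal/mol, in at least four cases in five.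

Here: 11.0 kcal/mol plus 10.8 kcal/mol makes 21.8 kcal/mol, against 21.8 kcal/mol computed: 0.0 kcal/mol apart, inside the margin.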